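The alpha-oxoketene `COC(OC)[C:5](=[O:4])[CH:9]=[C:6]=[O:1]` carries a dimethoxymethyl group on C5, its ketone carbon, and C5 is double-bonded to O4. Beside C5 stands C9, which bears one hydrogen and is double-bonded to C6, the central carbon of the ketene unit, and C6 carries O1 by a double bond. The other reactant, `C[C:8](C(F)(F)F)=[O:2]`, is a ketone whose carbonyl carbon C8 bears a methyl group and a trifluoromethyl group, with O2 double-bonded to it. The product drawn is `COC(OC)[C:5]1=[CH:9][C:6](=[O:1])[O:2][C@@:8](C)(C(F)(F)F)[O:4]1`. The step drawn here, read from left to right, is a [4+2] cycloaddition of an alpha-oxoketene with a carbonyl compound to a 1,3-dioxin-4-one.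

Two bonds form. O4-C8 is a new bond, joining the ketone oxygen of the alpha-oxoketene to the carbonyl carbon of the other molecule. C6-O2 is the other new bond, joining the oxygen of the ketone to the central ketene carbon. No bond breaks outright as drawn. C8-O2 drops to a single bond, O4-C5 drops to a single bond, and C9-C6 drops to a single bond. C5-C9 rises to a double bond. The product has one six-membered ring, made of four carbons and two oxygens. Going round it from C5, the atoms are C9, C6, O2, C8 and O4, and O4 closes back onto C5. C8 now holds O2 and O4 beside its methyl and trifluoromethyl groups, four different substituents, and the drawing gives it one defined configuration. C6 is a ring carbonyl carbon, with O1 outside the ring. C9 is the one ring atom bearing hydrogen.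

Both levels are run on one set of geometries, from B3LYP-D3(BJ)/def2-SVP; the comparison is of electronic energies in the gas phase; each reaction energy is taken between the separate, relaxed molecules of the two sides. From M06-2X/def2-TZVP to ωB97M-V/def2-TZVP this step's reaction energy goes from -31.0 kcal/mol to -29.1 kcal/mol; that is a shift of +1.9 kcal/mol. Among the 473 steps counted for this class, the median shift is +1.9 kcal/mol and eight of ten fall between +1.2 kcal/mol and +2.5 kcal/mol; this step is among those counted and lies inside that span. For a further step of this class, the class's rule gives that step's reaction energy at ωB97M-V/def2-TZVP as the one at M06-2X/def2-TZVP plus 1.9 kcal/mol, allowing 0.7 kcal/mol (how far that span reaches from its median); what the margin covers is the shift's spread among the counted steps, not the error of either level. Worked on this step, -31.0 kcal/mol plus 1.9 kcal/mol makes -29.1 kcal/mol: the value at ωB97M-V/def2-TZVP, to the tenth.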